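Exam question: for the step `CC[C@@H]1[C@@H](C)[C@H:5]2[C:9](=O)[O:8][C@@H:7]1[CH:4]=[CH:1]2>>O=[C:9]=[O:8].CC[C@@H]1[C@@H](C)[CH:5]=[CH:1][CH:4]=[CH:7]1`, what does the barrier come to in two kinds of calculation on one set of geometries, and what allowance carries over to a next step of its class?

The step drawn here, read from left to right, is a retro-Diels-Alder loss of carbon dioxide from the bicyclic adduct of a 2-pyrone and an alkene.

C5 bears one hydrogen and is bonded to the lactone carbonyl carbon C9, to the alkene carbon C1 and to the ring carbon that carries the methyl group. C7 bears one hydrogen and is bonded to the lactone oxygen O8, to the alkene carbon C4 and to the ring carbon that carries the ethyl group, the neighbour of the methyl-bearing carbon. Three bridges of two atoms each join C5 and C7: the lactone unit, the alkene and the pair of alkyl-bearing carbons. Two bonds break, C5-C9 and C7-O8, and the lactone bridge leaves as carbon dioxide, in which O8-C9 rises to a double bond. In the six-membered carbocycle of the product, C5-C1 rises to a double bond, C4-C7 rises to a double bond and C1-C4 drops to a single bond.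

Both barriers are electronic energies in the gas phase, counted from the reactant at its lowest located minimum, on geometries from B3LYP-D3(BJ)/def2-SVP.

From M06-2X/def2-TZVP to ωB97M-V/def2-TZVP this step's barrier goes from 39.4 kcal/mol to 38.8 kcal/mol: by -0.6 kcal/mol.

Over 244 steps of the class, computed alike, that change has a median of -0.5 kcal/mol; its middle eight tenths run from -0.7 kcal/mol to -0.2 kcal/mol: this step lies inside that span.

The barrier at ωB97M-V/def2-TZVP of a next step computed alike is estimated by its barrier at M06-2X/def2-TZVP with the class's median added, give or take 0.3 kcal/mol: of the steps counted, eight of ten or more bear that out.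

If nothing is added, this step's barrier at M06-2X/def2-TZVP is 0.6 kcal/mol off the one at ωB97M-V/def2-TZVP; the sum with the median, 38.9 kcal/mol, is 0.1 kcal/mol off, within the allowance.

This step does not belong to the 244 steps counted.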